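`CCC[C:6]#[N+:1][S-:7].N#CC[CH:2]=[CH2:8]`

Let us begin with what sits where on the board. In the first molecule a propyl chain hangs on C6, and C6 is joined by a triple bond to N1. N1 sits between C6 and S7, with a formal positive charge on N1 and a formal negative charge on S7. In the second molecule C2 and C8 share a double bond. C8 is a methylene end with two hydrogens, and C2 has one hydrogen and a cyanomethyl group, so the cyano group stands one carbon away from C2.

We write the whole reaction out: `CCC[C:6]#[N+:1][S-:7].N#CC[CH:2]=[CH2:8]>>CCC[C:6]1=[N:1][S:7][CH2:8][C@H:2]1CC#N`.

The step drawn here, read from left to right, is a 1,3-dipolar cycloaddition of a nitrile sulfide to an alkene.

Reading across the arrow, two bonds form, C6-C2 and S7-C8. C2-C8 drops to a single bond, and C6-N1 is drawn as a double bond on the right. The formal charges on N1 and S7 are gone there. The new ring has five members. Going round it from C6 we meet N1, S7, C8 and C2, and C2 is bonded back to C6. The propyl chain stays on C6 and the cyanomethyl group stays on C2, and C2 is drawn as a stereocentre.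

Before any energy goes on the board, we fix the convention: what follows is electronic energy at B3LYP-D3(BJ)/def2-SVP in the gas phase wherever nothing else is named, with each barrier counted from the complex of the two partners. The bond orders are of Wiberg's kind, in the IAO basis.

What separates C6 from C2, and S7 from C8, near the start of the stretch? 4% into the stretch of the path in which the bonds change, the electronic energy at B3LYP-D3(BJ)/def2-SVP in the gas phase stands at 8.9 kcal/mol above the complex of the two partners; C6-C2 is 2.72 Å long (bond order 0.04), S7-C8 is 2.97 Å long (0.07).

Where does the transition state lie? The transition state comes at 41% of the stretch of the path in which the bonds change.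

How high does the climb go? The calculation gives a barrier in electronic energy above the complex of the two partners at B3LYP-D3(BJ)/def2-SVP in the gas phase that comes to 15.6 kcal/mol. Beside it stands a barrier in electronic energy above the complex of the two partners at ωB97M-V/def2-TZVP//B3LYP-D3(BJ)/def2-SVP in the gas phase that comes to 18.6 kcal/mol.

How far have the two forming bonds changed at that point? The two forming bonds have made 31% of their change in bond order at the transition state, on average: by that measure (under 40% early, over 60% late) it is early; where it lies on the way, in per cent of the stretch, is another measure. Along the path the bonds change in one stage.

We look again at C6-C2 and S7-C8, now on the other side of the transition state. 73% into the stretch of the path in which the bonds change, the electronic energy at B3LYP-D3(BJ)/def2-SVP in the gas phase stands at 0.7 kcal/mol above the complex of the two partners; C6-C2 is 1.83 Å long (bond order 0.77), S7-C8 is 2.38 Å long (0.72).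

The point at 73% of that stretch is not the path's end: its energy stands 32.5 kcal/mol above the minimum at the product end of the path. The step carries a -31.8 kcal/mol reaction energy in electronic energy between the minima at the two ends of the path at B3LYP-D3(BJ)/def2-SVP in the gas phase. With the geometries unchanged, a better level, ωB97M-V/def2-TZVP, gives this step a reaction energy of -40.2 kcal/mol.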